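`N#C/[C:6](=[CH:2]/[CH:3]=[CH2:9])[CH:5]=[CH2:8]>>N#C[C:6]1=[CH:5][CH2:8][CH2:9][CH:3]=[CH:2]1`

`C[Si](C)(C)/[C:6](=[CH:2]/[CH:3]=[CH2:9])[CH:5]=[CH2:8]>>C[Si](C)(C)[C:6]1=[CH:5][CH2:8][CH2:9][CH:3]=[CH:2]1`

The two reactions shown share their class: either one, taken from left to right as drawn, is a 6 pi electrocyclic ring closure.

The single change between the two structures is the group on C6: the cyano member bears a cyano group on that atom, the trimethylsilyl member a trimethylsilyl group. The left-hand side of each reaction is an open-chain triene of six carbon atoms in a row. Between its methylene ends, C8 and C9, the chain runs through C5, C6, C2 and C3. The right-hand side of each reaction is a six-membered ring of carbon atoms with two double bonds, a cyclohexadiene. In both reactions C9-C8 forms, a new bond that closes the ring. C5-C8, C2-C6 and C9-C3 each drop to a single bond, and C3-C2 and C6-C5 each rise to a double bond. On both sides the changed group sits directly on C6, an atom whose bonds change: C2-C6 and C6-C5 both end there. On the left-hand side C6 is an inner atom of the chain; on the right-hand side it is a ring atom of the new C6-C5 double bond. C6 lies outside the new bond: C5 stands between it and C8, and C2 and C3 stand between it and C9.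

A reaction energy is, for both members, the difference between the reactant and the product, each at its lowest located minimum, left-hand side subtracted from right-hand side; two reaction energies within 1.0 kcal/mol of each other are too close to call; otherwise the more negative one is named as the lower; structures are not part of the comparison: reactants and products are the gas-phase ones in both media; neither the kind of energy nor the level changes: each number is an electronic reaction energy at B3LYP-D3(BJ)/def2-SVP.

In the gas phase the cyano member shows a reaction energy of -17.4 kcal/mol, the trimethylsilyl member one of -20.1 kcal/mol; the trimethylsilyl member's reaction energy is the lower of the two, by 2.7 kcal/mol.

In a conductor-like polarizable continuum model of toluene the reaction energy of the cyano member is -17.2 kcal/mol and that of the trimethylsilyl member -19.9 kcal/mol; the two differ by 2.7 kcal/mol, with the trimethylsilyl member the lower.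

Subtracting the cyano member's reaction energy from the trimethylsilyl member's gives the energy of a formal exchange: the trimethylsilyl member's reaction forwards, the cyano member's backwards.

From the gas phase to the conductor-like model of toluene, +0.2 kcal/mol is the shift of the cyano member's reaction energy and +0.2 kcal/mol that of the trimethylsilyl member's: the difference stays at -2.7 kcal/mol, the same to the tenth.

For 108 pairs from 88 reactions of the class, 0.1 kcal/mol is the median size of a difference's change, 0.2 kcal/mol that of a reaction energy's shift; in eight pairs out of ten the change is 0.3 kcal/mol or less; of 81 pairs with a lower member in the gas phase, that member is still the lower in the conductor-like model of toluene in 77, the other one in none, and the call is too close in 4; that count includes this pair.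

Given a further pair from this class, estimate the difference in the conductor-like model of toluene by the one in the gas phase; eight times out of ten the two lie within 0.3 kcal/mol; the ranking is kept in 77 of 81 ranked pairs; for a single reaction energy the median shift is 0.2 kcal/mol, two times the difference's 0.1 kcal/mol or more; the accuracy of the continuum model is not what these counts test.

In this pair the difference is the same to the tenth at both settings, within the rule's 0.3 kcal/mol; the ranking is the same both times: the trimethylsilyl member lies lower in the gas phase and in the conductor-like model of toluene.

How often such an estimate holds was counted on some computed cases of the class; for further cases it may hold less often.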